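Bonds to be made and broken in `O=c1o[cH:2][cH:9][cH:4][cH:1]1.CC[C:6](C=O)=[CH2:7]>>CC[C@:6]1(C=O)[C@@H:2]2OC(=O)[C@@H:1]([CH:4]=[CH:9]2)[CH2:7]1`: C1-C7 and C2-C6 form, and none breaks. As drawn, from left to right, this step is a Diels-Alder reaction of a 2-pyrone with an alkene. The pyrone is a six-membered lactone: the ring oxygen joins the carbonyl carbon to C2, the carbonyl carbon also holds C1, and the ring carbons C2, C9, C4 and C1 each carry one hydrogen. Its double bonds are drawn at C9-C2 and C1-C4. The alkene is open-chain, with its double bond at C7-C6: C7 is a methylene end, and C6 carries an ethyl group and a formyl group. C1-C4, C9-C2 and C7-C6 each drop to a single bond, and C4-C9 rises to a double bond. New in the product is a six-membered carbocycle through C1, C7, C6, C2, C9 and C4, spanned from C2 to C1 by the lactone's oxygen and carbonyl carbon. C6 now bears the ethyl group, the formyl group, C7 and C2; C7 is a methylene link; C1 and C2 each bear one hydrogen. Both barriers are electronic energies in the gas phase, counted from the separated molecules, on geometries from B3LYP-D3(BJ)/def2-SVP. From B3LYP/def2-SVP to B3LYP-D3(BJ)/def2-SVP this step's barrier goes from 25.2 kcal/mol to 14.0 kcal/mol: by -11.2 kcal/mol. Its class, 180 steps computed alike, has a median of -12.4 kcal/mol for that change, with eight of ten from -13.5 kcal/mol to -11.0 kcal/mol: this step lies inside that span. For a next step of this class computed alike: add the class's median to the barrier at B3LYP/def2-SVP and allow for 1.4 kcal/mol: in eight of ten or more of these steps the sum lay that near the barrier at B3LYP-D3(BJ)/def2-SVP. With nothing added this step's barrier at B3LYP/def2-SVP lies 11.2 kcal/mol from the one at B3LYP-D3(BJ)/def2-SVP; the class's median brings it to 12.8 kcal/mol, which is 1.2 kcal/mol off: within the allowance. The 180 steps counted do not include this step.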